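`CO[C:6]1=[CH:4][CH:2]=[CH:1]C1.C[CH:3]=[O:5]>>CO[C@@:6]12C[C@@H:1]([CH:2]=[CH:4]1)[C@@H:3](C)[O:5]2`

`C[C:6]1=[CH:4][CH:2]=[CH:1]C1.C[CH:3]=[O:5]>>C[C@@:6]12C[C@@H:1]([CH:2]=[CH:4]1)[C@@H:3](C)[O:5]2`

As drawn, from left to right, either reaction is a hetero-Diels-Alder reaction of a diene with a heterodienophile.

The methoxy member and the methyl member share their whole reacting framework. In each, the partner is acetaldehyde, with C3 as its carbonyl carbon, bearing a methyl group, and O5 as its oxygen. The other molecule in each is a cyclopentadiene: a five-membered carbon ring with double bonds between C6 and C4 and between C2 and C1, closed by an unlabelled methylene carbon that links C1 to C6.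

Two new bonds are drawn: C1-C3 forms, and C6-O5 forms. C3-O5 drops to a single bond. Within the ring, C1-C2 drops to a single bond, C4-C6 drops to a single bond, and C2-C4 rises to a double bond. No link between two atoms is lost as drawn.

The one changed group stands on C6: a methoxy group in the methoxy member, a methyl group in the methyl member. It sits directly on a reacting atom, one end of the new C6-O5 bond.

Each product is a bridged bicycle. A new six-membered ring runs through C6, C4, C2, C1, C3 and O5, and the methylene carbon bridges C1 and C6.

Every barrier below is an electronic energy at B3LYP-D3(BJ)/def2-SVP; both media use one set of geometries, optimised in the gas phase; a gap is called only where it is larger than 1.0 kcal/mol; the two barriers have the same kind of zero: the separated molecules.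

For the methoxy member the barrier in the gas phase is 12.1 kcal/mol, for the methyl member it is 15.0 kcal/mol; the methoxy member's is the lower by 2.9 kcal/mol.

In a conductor-like polarizable continuum model of acetonitrile one finds a barrier of 12.7 kcal/mol for the methoxy member and of 16.1 kcal/mol for the methyl member: the two lie 3.4 kcal/mol apart, and the methoxy member has the lower barrier.

The barriers move by +0.6 kcal/mol for the methoxy member and by +1.1 kcal/mol for the methyl member between the gas phase and the conductor-like model of acetonitrile; with its sign, as the methyl member's barrier less the methoxy member's, the gap reads +2.9 kcal/mol and then +3.4 kcal/mol: a move of 0.5 kcal/mol.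

Among 501 counted pairs that 513 reactions of the class form, a barrier's move has a median size of 0.9 kcal/mol, a gap's move one of 0.6 kcal/mol, and eight of ten gaps move by no more than 1.3 kcal/mol; of the 350 pairs whose gap is called in the gas phase, the order in the conductor-like model of acetonitrile is the same in 322, the reverse in none and too close to call in 28; the count takes in this pair too.

Should a further pair of this class come up, the estimate of the gap in the conductor-like model of acetonitrile is the gap in the gas phase, to within 1.3 kcal/mol in eight cases of ten; a single barrier moves further, though by less than twice as much: 0.9 kcal/mol in the median against 0.6 kcal/mol; the 1.3 kcal/mol comes from the spread of the gaps' moves and says nothing of the error of the continuum model.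

This pair's gap moves by 0.5 kcal/mol, within the allowance of 1.3 kcal/mol; the pair's order holds: the methoxy member has the lower barrier in the gas phase and in the conductor-like model of acetonitrile.

How often such an estimate holds was counted on some computed cases of the class; for further cases it may hold less often.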